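`C1CC12[CH:5]=[CH:6][CH:1]=[CH:4]2.C[C:2](c1ccco1)=[S:8]>>C[C@:2]1(c2ccco2)[C@@H:5]2C3(CC3)[C@@H:4]([CH:1]=[CH:6]2)[S:8]1`

`C1CC12[CH:5]=[CH:6][CH:1]=[CH:4]2.C[C:2](C1CC1)=[S:8]>>C[C@@:2]1(C2CC2)[C@H:5]2C3(CC3)[C@H:4]([CH:1]=[CH:6]2)[S:8]1`

Read from left to right, both reactions drawn here are of one class: each is a hetero-Diels-Alder reaction of a diene with a thiocarbonyl compound.

The 2-furyl member and the cyclopropyl member share one diene, `[CH:6]1=[CH:5]C2([CH:4]=[CH:1]1)CC2`: a five-membered carbon ring with the double bonds C5-C6 and C1-C4, linked through the single bond C6-C1. The fifth ring atom, bonded to both C4 and C5, is a spiro carbon that also belongs to a cyclopropane ring. Each partner is a thioketone with the carbon-sulfur double bond C2-S8 and a methyl group on C2. The 2-furyl member uses `C[C:2](=[S:8])c1ccco1`, and the cyclopropyl member uses `C[C:2](=[S:8])C1CC1`. In both members two bonds form, C5-C2 and C4-S8, and no bond is drawn as breaking. C5-C6, C1-C4 and C2-S8 each drop to a single bond, and C6-C1 rises to a double bond. The one group that is changed stands directly on C2, a reacting atom that receives the new bond C5-C2. In the 2-furyl member this group is a furan ring, attached through the carbon next to its oxygen; in the cyclopropyl member it is a cyclopropane ring. Each product is a bridged bicycle. Its new six-membered ring runs through C2, C5, C6, C1, C4 and S8, the spiro carbon bridges C4 and C5, and the spiro cyclopropane ring remains in place. C2 then bears the methyl group, the changed group, S8 and C5.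

Either member's barrier starts from the separated molecules; a gap is called only where it is larger than 1.0 kcal/mol; each structure is the one optimised in the gas phase, with the solvent model added by a single-point calculation; every barrier below is an electronic energy at B3LYP-D3(BJ)/def2-SVP. In the gas phase the barrier is 6.8 kcal/mol for the 2-furyl member and 8.2 kcal/mol for the cyclopropyl member: the 2-furyl member has the lower barrier, by 1.4 kcal/mol. In a conductor-like polarizable continuum model of acetonitrile the calculation gives 8.5 kcal/mol for the 2-furyl member and 9.4 kcal/mol for the cyclopropyl member: the two lie 0.9 kcal/mol apart, too close to call. The barriers move by +1.7 kcal/mol for the 2-furyl member and by +1.2 kcal/mol for the cyclopropyl member between the gas phase and the conductor-like model of acetonitrile; the gap between the two, counted as the cyclopropyl member's barrier less the 2-furyl member's, changes from +1.4 kcal/mol to +0.9 kcal/mol, by 0.5 kcal/mol. Taking the counted pairs of the class together, 80 pairs of 107 reactions, by size, the median move is 0.8 kcal/mol for a barrier and 0.4 kcal/mol for a gap, and eight gaps of ten move by 0.7 kcal/mol or less; of the 57 pairs whose gap is called in the gas phase, the order in the conductor-like model of acetonitrile is the same in 55, the reverse in none and too close to call in 2; this pair is one of those counted. Should a further pair of this class come up, take the gap in the gas phase as the estimate of the gap in the conductor-like model of acetonitrile, usually to within 0.7 kcal/mol; a barrier by itself moves by 0.8 kcal/mol in the median, at least twice as far as a gap (0.4 kcal/mol); these numbers leave aside how near the continuum model comes to the truth. For this pair the gap's move is 0.5 kcal/mol: within the 0.7 kcal/mol that covers eight cases of ten; and the order that is called in the gas phase cannot be called in the conductor-like model of acetonitrile.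

How often such an estimate holds was counted on some computed cases of the class; for further cases it may hold less often.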